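`C=[C:1]1[O:7][C:6](=O)[C@:5]1(C)c1ccccn1>>C=[C:1]=[O:7].C[C:5](c1ccccn1)=[C:6]=O`

`C=[C:1]1[O:7][C:6](=O)[C@@:5]1(C)COC(C)=O>>C=[C:1]=[O:7].CC(=O)OC[C:5](C)=[C:6]=O`

One class holds both reactions shown: taken from left to right as drawn, either one is a [2+2] cycloreversion of a 4-alkylidene beta-lactone to two ketenes.

The single change between the two structures lies on C5: the 2-pyridyl member carries a 2-pyridyl group there, and the acetoxymethyl member carries an acetoxymethyl group. Each left-hand side is one molecule, a beta-lactone with a four-membered ring and an exocyclic methylene. The ring runs through C1, O7, C6 and C5 and closes by the bond from C5 to C1. C1 carries the methylene, C6 a carbonyl oxygen, and C5 a methyl group beside the changed group. Each right-hand side is two separate ketenes. One holds C1, O7 and the methylene, and it is the parent ketene in both reactions. The other holds C5, C6 and the substituents of those two atoms. In both reactions C5-C1 and C6-O7 break, while C5-C6 and O7-C1 each rise to a double bond. On the left-hand side the changed group sits directly on C5, an atom whose bonds change. A ring carbon next to the ring nitrogen makes the attachment in the 2-pyridyl member; in the acetoxymethyl member a methylene carbon bearing the acetate oxygen does so. On the right-hand side the group sits on C5 as a substituent of the ketene carbon.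

What is compared throughout is the electronic reaction energy in the gas phase; the four numbers rest on the structures optimised at B3LYP-D3(BJ)/def2-SVP; for both members the reaction energy is taken between the separate, relaxed molecules of the two sides, right-hand side less left-hand side; reaction energies are ranked with their signs, the more negative being the lower, and not ranked at 1.0 kcal/mol or less apart.

At M06-2X/def2-TZVP, 23.6 kcal/mol is computed as the reaction energy of the 2-pyridyl member, 28.1 kcal/mol as that of the acetoxymethyl member; the two differ by 4.5 kcal/mol, with the 2-pyridyl member the lower.

The reaction energies at ωB97M-V/def2-TZVP are 26.1 kcal/mol (the 2-pyridyl member) and 30.2 kcal/mol (the acetoxymethyl member): the 2-pyridyl member is lower in reaction energy by 4.1 kcal/mol.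

On paper, the acetoxymethyl member's reaction forwards and the 2-pyridyl member's backwards add up to an exchange, whose energy is the acetoxymethyl member's reaction energy less the 2-pyridyl member's.

The step from M06-2X/def2-TZVP to ωB97M-V/def2-TZVP changes the reaction energy of the 2-pyridyl member by +2.5 kcal/mol and that of the acetoxymethyl member by +2.1 kcal/mol; that takes the difference from +4.5 kcal/mol to +4.1 kcal/mol: a change of 0.4 kcal/mol.

For 40 counted pairs from 41 reactions of the class, signs aside, the median is 1.3 kcal/mol for a reaction energy's shift and 0.3 kcal/mol for a difference's change, and 0.4 kcal/mol bounds the change in eight pairs out of ten; of 32 pairs with a lower member at M06-2X/def2-TZVP, that member is still the lower at ωB97M-V/def2-TZVP in 31, the other one in none, and the call is too close in 1; this pair was itself counted for the class.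

In the case of one more pair from this class, no correction is applied: the difference at M06-2X/def2-TZVP is taken over at ωB97M-V/def2-TZVP, and eight times out of ten that misses by 0.4 kcal/mol or less; the lower member stays the lower in 31 of 32 pairs that can be ranked; one reaction energy alone shifts by 1.3 kcal/mol in the median, at least double the 0.3 kcal/mol of a difference; the accuracy of either level is not what these counts test.

This pair: a change of 0.4 kcal/mol in the difference, within the 0.4 kcal/mol that covers eight pairs in ten; at M06-2X/def2-TZVP as at ωB97M-V/def2-TZVP, the lower reaction energy belongs to the 2-pyridyl member.

How often such an estimate holds was counted on some computed cases of the class; for further cases it may hold less often.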